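Which bonds change when this imine meets this amino-bearing alkene, and how high is the barrier of the step?

Start with the drawing, `C[N:8]=[CH2:1].N/[CH:6]=[CH:3]\[CH3:7]>>C[NH:8][CH2:1][CH:6](N)[CH:3]=[CH2:7]`. In the imine `[CH2:1]=[N:8]C`, a methyl group sits on N8, and C1 at the other end of the double bond is a bare methylene end. In the alkene `[CH3:7]/[CH:3]=[CH:6]\N`, an amino group sits on C6, and the other alkene carbon, C3, carries the methyl carbon C7, which holds H7.

A carbon-carbon bond forms, a hydrogen-nitrogen bond forms, a carbon-hydrogen bond breaks, a carbon-carbon single bond becomes a double bond, a carbon-carbon double bond becomes a single bond and a carbon-nitrogen double bond becomes a single bond: this step and the other members of its class, steps that start from two molecules, taken from a public data set and computed anew, share this pattern of bonds.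

Membership goes by the changing bonds and by which of them share an atom, not by what else the molecules bear; the largest member has 10 non-hydrogen atoms.

Let us put atoms to those changes. The imine brings its C1-N8 double bond. The alkene brings its C6-C3 double bond and the hydrogen H7 on C7. The methylene carbon C1 bonds to the amino-bearing carbon C6, and C1-C6 is the new carbon-carbon bond. C7-H7 breaks, and N8-H7 forms. C1-N8 drops to a single bond, C6-C3 drops to a single bond, and C7-C3 rises to a double bond. At the saddle point the reacting atoms C1, C6, C3, C7, H7 and N8 form a ring of six atoms. What is new in the product is a secondary amine nitrogen, N8, bearing H7, a carbon C6 that bears the amino group, C1 and C3, and a terminal double bond between C3 and C7.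

In this class two molecules meet at the saddle point; its barriers here are measured from the separated molecules, at B3LYP-D3(BJ)/def2-SVP, on that level's own geometries and harmonic frequencies, each gas ideal at 1 atm, 298.15 K. Zero-point energy, thermal enthalpy and entropy all change on the way up; the first two changes, and minus the temperature times the third, make the electronic barrier a free energy of activation. For this step the calculation gives 26.7 kcal/mol in electronic energy and 38.9 kcal/mol in free energy: its correction is +12.2 kcal/mol. By itself the entropy term is +13.7 kcal/mol: two molecules that moved freely are one unit at the saddle point, and that motion is now vibration. Over 34 counted steps of the class: a median correction of +11.7 kcal/mol, +10.7 kcal/mol to +12.2 kcal/mol for four in five; this step's correction lies at the upper end of that range. An estimate for a further step of the class: its electronic barrier and 11.7 kcal/mol on top, give or take 1.0 kcal/mol; at least four counted steps in five bear that out. Checked on this step itself: 38.4 kcal/mol from the rule, 38.9 kcal/mol from the calculation, a distance of 0.5 kcal/mol, inside the margin. On the same geometries the more reliable ωB97M-V/def2-TZVP gives this step an electronic barrier of 35.6 kcal/mol.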